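`[Pd:5]<-1([c:6]2c3c(n(cn3)CC(=O)NC)c(c(c2Br)Br)Br)(<-[CH2:2]=[CH:4]1C#N)(<-[C:3]1N(C(C)=C(C)N1C)C)[Br:1]`

Next to Pd5 I find the aryl carbon C6 and the alkene C2-C4, with a nitrile on C4. I write the step out: `[Pd:5]<-1([c:6]2c3c(n(cn3)CC(=O)NC)c(c(c2Br)Br)Br)(<-[CH2:2]=[CH:4]1C#N)(<-[C:3]1N(C(C)=C(C)N1C)C)[Br:1]>>[Pd:5]<-12([Br:1])(<-[C:3]3N(C(=C(C)N3C)C)C)<-[c:6]3(c4c(n(CC(NC)=O)cn4)c(c(Br)[c]13Br)Br)[CH2:2][C@@H:4]2C#N`. The ligands on Pd5 at the start include a tetramethyl imidazolylidene carbene and bromide. The carbene carbon is C3, held between the nitrogen atoms of a five-membered ring. The bromide is Br1. The neural network potential OrbMol v2 gave both geometries and energies. The aryl part is a six-membered ring fused to a five-membered ring with nitrogen atoms in it. Bromine atoms sit on the six-membered ring. A methylene arm on a ring nitrogen leads to an amide with a methyl on its nitrogen. One neighbour of C6 carries bromine, and the other is a fusion carbon. C2 is the end carbon of the alkene, bonded to hydrogens and C4. As drawn, the step is an insertion of an alkene into a bond between palladium and an aryl carbon. In the end drawing C4 is a stereocentre, bonded to Pd5, C2, the nitrile and a hydrogen. I check the labels. As drawn, C6-C2 forms, Pd5-C2 breaks, Pd5-C6 loosens and C2-C4 drops from a double to a single bond. The drawing leaves things open. Does the alkene have to turn before the aryl ring moves onto it? The alkene starts near the plane of the other ligands, so no turn from an upright form is in the barrier. What lies opposite what on the metal? On Pd5, C6 lies opposite Br1 at the start and C4 opposite C3 at the end; rearranged forms were left out. Where does the aryl ring go once it has moved? The ring that moved stays on Pd5 at the end, side-on through C6 and its neighbour. How far has the new bond come when the step peaks? At the top of the barrier C6-C2 stands at 1.95 Å; it is 2.75 Å in the starting form and 1.52 Å in the final form. What does the metal do with its old partners meanwhile? Pd5-C6 is 2.03 Å in the starting form and 2.11 Å at the top of the barrier. Pd5-C2 measures 2.35 Å at the top of the barrier, against 2.31 Å in the starting form and 2.73 Å in the final form. How does the alkene respond? C4-C2 moves from 1.36 Å through 1.44 Å at the top of the barrier to 1.54 Å. At the top of the barrier Pd5-C4 is 2.10 Å, in the final form 2.08 Å. How does the angle at the metal go? The angle C6-Pd5-C4 moves from 107° in the starting form to 89° at the top of the barrier. What of the other ligands? Pd5-C3 is 2.00 Å in the starting form, 2.04 Å at the top of the barrier and 2.06 Å in the final form. At the top of the barrier Pd5-Br1 stands at 2.45 Å; it is 2.51 Å in the starting form and 2.42 Å in the final form. The shapes are done, and I turn to the energies. OrbMol v2 was fitted to ωB97M-V/def2-TZVPD, and a small network trained at this level on like steps corrected its electronic energies. Now I take the numbers in order. The scale is gas-phase electronic energy, from the first minimum. The path opens with a climb of 15.0 kcal/mol to the saddle point. A single starting conformer underlies the barrier. The second minimum sits 7.1 kcal/mol below the first. I also note an activation barrier of 22.1 kcal/mol for the way back. Only this step of the cycle was computed.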